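`C=[C:4]1[CH-:3][C@@H:2](C)[N+:1]1(N)N`

Start with the groups you can read straight off the drawing: two amino groups on N1, a methyl group on C2 and a methylene end on C4, in `C=[C:4]1[CH-:3][C@@H:2](C)[N+:1]1(N)N>>C=[C:4](/[CH:3]=[CH:2]\C)[N:1](N)N`. A carbon-nitrogen bond breaks and a carbon-carbon single bond becomes a double bond: this pattern the step shares with the other members of its class, steps that start from one molecule, all from a public data set, all recomputed at one level. The sorting looks at the changing bonds and at which of them share an atom, at nothing beyond in the molecule; the members hold up to 10 non-hydrogen atoms.

What is the reactant, then? It is a four-membered ring of N1, C2, C3 and C4. N1 carries the positive formal charge and four bonds: to C2, to C4 and to the two amino nitrogens. C3 stands between C2 and C4, and it carries the negative formal charge and one hydrogen. C2 is a stereocentre with its methyl group and one hydrogen, and C4 is joined to its methylene end by a double bond. Which bond goes? You can see it by comparing the two sides: N1-C2 breaks, and the ring opens there. The product is a neutral open chain, with both formal charges gone. What is new in it? C3-C2 rises to a double bond. N1 now bears three single bonds and no charge, C3 bears one hydrogen and no charge, and C2 bears the methyl group and one hydrogen. Look at the new double bond as drawn: it is cis, with C4 and the methyl group on the same side.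

Measured from the minimum at the reactant end of the path, the two barriers share one level, B3LYP-D3(BJ)/def2-SVP, which also gave geometries and harmonic frequencies; the gas counts as ideal, 1 atm, 298.15 K; in this class one molecule passes through the saddle point. To the electronic barrier are added the changes in zero-point energy and thermal enthalpy and the entropy term, which is minus the temperature times the change in entropy. A correction of -0.9 kcal/mol leads from this step's barrier of 10.1 kcal/mol in electronic energy to 9.2 kcal/mol in free energy. Four in five of 74 counted steps of the class show a correction from -1.6 kcal/mol to -0.5 kcal/mol, median -1.0 kcal/mol; this step's correction lies inside that range. An estimate for a further step of the class: its electronic barrier with 1.0 kcal/mol taken off, give or take 0.6 kcal/mol; at least four counted steps in five bear that out. Applied here the rule yields 9.1 kcal/mol, the calculation 9.2 kcal/mol; that leaves 0.1 kcal/mol, which is inside the margin.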